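`Br[c:11]1[n:3][n:5][cH:4][n:1][n:6]1.C[C:10]#[CH:7]>>C[C:10]1=[CH:7][C@:11]2(Br)[N:3]=[N:5][C@H:4]1[N:1]=[N:6]2`

`CC(C)C[c:11]1[n:3][n:5][cH:4][n:1][n:6]1.C[C:10]#[CH:7]>>CC(C)C[C@@:11]12[N:3]=[N:5][C@@H:4]([N:1]=[N:6]1)[C:10](C)=[CH:7]2`

The two reactions drawn here belong to one class: read from left to right, each is a Diels-Alder reaction of an azine with an alkyne.

The two drawings differ at one position: C11 of the azine carries a bromine atom in the bromo member and an isobutyl group in the isobutyl member. The azine in each member is a six-membered ring of four nitrogen atoms and two carbon atoms, with the nitrogen atoms in two adjacent pairs. Around the ring, in both members, run C11, N3, N5, C4, N1 and N6, and C4 bears a hydrogen atom. The partner in both members is the same alkyne, with a methyl group on C10 and a hydrogen atom on C7. Two bonds form in both reactions: C11-C7 and C4-C10. The drawing marks no bond as broken. The changed group sits directly on C11, an atom that takes on a new bond. In each product, C11-N3, C11-N6, N5-C4 and N1-C4 are single bonds, while N3-N5, N6-N1 and C7-C10 are double bonds. Each product is a bridged bicycle: C11 and C4 are the bridgeheads, linked by three two-atom bridges, N3-N5, N6-N1 and C7-C10. The bromine atom or the isobutyl group stands on the bridgehead C11, and the methyl group stands on C10.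

No lower barrier is named where the two lie within 1.0 kcal/mol; the two barriers have the same kind of zero: the separated molecules; each structure is the one optimised at B3LYP-D3(BJ)/def2-SVP, whatever the level of its energy; the numbers compared are electronic energies in the gas phase.

The bromo member comes to a barrier of 13.5 kcal/mol at B3LYP-D3(BJ)/def2-SVP, the isobutyl member to one of 14.1 kcal/mol, a gap of 0.6 kcal/mol: too close to call.

At ωB97M-V/def2-TZVP one finds a barrier of 17.0 kcal/mol for the bromo member and of 18.1 kcal/mol for the isobutyl member; the gap is 1.1 kcal/mol, and the lower barrier is the bromo member's.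

From B3LYP-D3(BJ)/def2-SVP to ωB97M-V/def2-TZVP the bromo member's barrier moves by +3.5 kcal/mol and the isobutyl member's by +4.0 kcal/mol; taken as the isobutyl member's barrier less the bromo member's, the gap is +0.6 kcal/mol at B3LYP-D3(BJ)/def2-SVP and +1.1 kcal/mol at ωB97M-V/def2-TZVP, a move of 0.5 kcal/mol.

Across 50 counted pairs of 50 reactions in this class, the median size of a barrier's move is 4.1 kcal/mol, that of a gap's move 0.4 kcal/mol; 1.1 kcal/mol or less is the move of eight gaps in ten; 22 of the pairs have a gap that is called at B3LYP-D3(BJ)/def2-SVP: at ωB97M-V/def2-TZVP the order is kept in 20 of these, turned round in none and too close to call in 2; the count takes in this pair too.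

When a further pair of the class is taken up, what the gap is at B3LYP-D3(BJ)/def2-SVP serves as the estimate at ωB97M-V/def2-TZVP, and eight of ten stay within 1.1 kcal/mol of that; against a gap's 0.4 kcal/mol, a barrier's own median move is 4.1 kcal/mol: twice as much or more; what is counted is what the change of level does to a pair's gap, not the error of either level.

For this pair the gap's move is 0.5 kcal/mol: within the 1.1 kcal/mol that covers eight cases of ten; and an order that cannot be called at B3LYP-D3(BJ)/def2-SVP is called at ωB97M-V/def2-TZVP: the lower barrier is the bromo member's.

How often such an estimate holds was counted on some computed cases of the class; for further cases it may hold less often.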